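Where on its path does the saddle point of this step lie, and where does that place it among the steps of its class?

Reading the structures of `CCOc1cccc[c:4]1[O:9]/[CH:5]=[N:2]/C>>CCOc1cccc[c:4]1[N:2](C)[CH:5]=[O:9]`, the groups at the reacting atoms are these. C4 is a carbon of a benzene ring and carries O9. One ring neighbour of C4 carries an ethoxy group, and the other ring neighbour carries a hydrogen. O9 joins C4 to C5. C5 carries one hydrogen and is double-bonded to N2. N2 carries a methyl group. The reacting atoms thus form a chain, C4, O9, C5, N2, with the benzene ring at one end and the methyl group at the other.

As drawn, from left to right, this step is a Chapman rearrangement.

The step has a single reactant and a single product, and the two are isomers. The benzene ring travels from oxygen to nitrogen: it leaves O9 and arrives at N2, and the chain O9, C5, N2 stays joined throughout. C4-N2 forms as a new bond. C4-O9 breaks. One bond thus forms and one breaks, both at C4. The two remaining changes lie away from C4: O9-C5 rises to a double bond, and C5-N2 drops to a single bond.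

In the product, N2 carries three carbon groups: the methyl group, the benzene ring through C4, and C5. C5 still carries its hydrogen and is double-bonded to O9, so the product is an amide, and O9 ends as its carbonyl oxygen, joined to C5 alone. The ethoxy group takes no part in the bond changes: it stays on the same ring carbon, and in the product that carbon stands next to C4, which carries N2 where the reactant has O9. The methyl group stays on N2 and the hydrogen stays on C5. Of the ring atoms, C4 is the only one whose bonded neighbours change.

Counted from the minimum at the reactant end of the path, the energies are electronic, at B3LYP-D3(BJ)/def2-SVP in the gas phase; how far a bond has come is measured by the share made of its change in Wiberg bond order from end to end of the path. 43.6 kcal/mol up to the saddle point, -22.7 kcal/mol from end to end of the path. The saddle point in numbers: C4-N2 1.88 Å (bond order 0.48) and C4-O9 1.76 Å (bond order 0.54). The 111 steps of its class, computed alike, have a median of 46% for how far the two forming and breaking bonds have come at the saddle point, and eight of ten lie between 45% and 47%; here it is 47% on the mean: this step lies at the upper edge of that span, within a point of its end. Cut in two at their median reaction energy, -18.7 kcal/mol, these steps stand so: the more downhill half has its saddle points at a median of 46%, the other half at 46%: within a point of each other: in this class the two halves do not part; this step is of the more downhill half. Three classes, computed alike and ordered by their median reaction energies, each with that median and, behind it, the median of how far the bonds have come at its saddle points: 83 steps of the kind an addition of a singlet carbene to an alkyne (a cyclopropene forms): -66.5 kcal/mol, 25%; this step's own class, 111 steps: -18.7 kcal/mol, 46%; 128 steps of the kind a loss of carbon monoxide from a pyrrole-2,3-dione to an imidoylketene: +37.8 kcal/mol, 74%. Within one point of the median of this step's class: there lie eight of ten or more of its steps, and so much a next step of the class has to allow for. At the more reliable ωB97M-V/def2-TZVP the median reaction energy for the loss of carbon monoxide from a pyrrole-2,3-dione to an imidoylketene would be about +29 kcal/mol in place of +37.8 kcal/mol.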